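Start with what sits on the reacting atoms, as drawn: `C[N:6]1[C:8](=[O:3])[C:5](=O)[C:7](Cl)=[C:1]1c1cccc(C(F)(F)F)c1>>C/[N:6]=[C:1](\c1cccc(C(F)(F)F)c1)[C:7](Cl)=[C:5]=O.[C-:8]#[O+:3]`. The step drawn here, read from left to right, is a loss of carbon monoxide from a pyrrole-2,3-dione to an imidoylketene.

The left-hand molecule is a five-membered ring of one nitrogen and four carbons. N6 carries a methyl group and has C8 and C1 as its ring neighbours. C8 is a carbonyl carbon, double-bonded to O3, and its other ring neighbour is C5, a second carbonyl carbon. C7 carries a chlorine atom and is joined by a double bond to C1. C1 carries a benzene ring with a trifluoromethyl group meta to the point of attachment.

Two bonds break: N6-C8 and C8-C5. That takes C8 and O3 out of the ring as carbon monoxide, the small molecule on the right of the arrow. C8-O3 rises to a triple bond, drawn with a formal negative charge on C8 and a formal positive charge on O3. The other product is an open chain that runs N6, C1, C7, C5. N6-C1 rises to a double bond, and C7-C1 drops to a single bond. C5-C7 rises to a double bond, which leaves C5 between two double bonds, one to C7 and one to its oxygen.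

The zero of every barrier is the reactant at its lowest located minimum; no structure was relaxed in a solvent model: each such model acts on the gas-phase geometries as they are; every barrier here is an electronic energy at B3LYP-D3(BJ)/def2-SVP. For this step the calculation gives a barrier of 50.2 kcal/mol in the gas phase and of 53.0 kcal/mol in a conductor-like polarizable continuum model of toluene: the change of medium shifts the barrier by +2.8 kcal/mol. In the class as counted, 245 steps, the barrier shifts by a median of +2.8 kcal/mol, in eight of ten steps by +2.1 kcal/mol to +3.2 kcal/mol; this step is one of the counted; it lies within that span. If a further step of this class is in question, the estimate of the barrier in the conductor-like model of toluene is the value in the gas phase plus 2.8 kcal/mol, in most cases within 0.7 kcal/mol, the span's greatest distance from the median; such a margin leaves the continuum model's own error aside. Put to this step, the rule gives 50.2 kcal/mol plus 2.8 kcal/mol, or 53.0 kcal/mol: to the tenth the barrier computed in the conductor-like model of toluene; the barrier in the gas phase, left as it is, lies 2.8 kcal/mol from the value computed in the conductor-like model of toluene.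

How often such an estimate holds was counted on some computed cases of the class; for further cases it may hold less often.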